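`C/[C:6](N)=[CH:9]/[CH:3](N)[CH:2]=O`

Student: How high is the barrier for moving the formyl group from C3 to C6 in this molecule, and what does the transition state look like?

Tutor: Let me begin with what a forecaster thought on seeing only the structures. The forecaster pictured the formyl carbon bridging the two ends of a chain of three carbons. It reasoned that a shift of this kind should be costly for an ordinary saturated group. The forecaster argued that a formyl group would be a special case, since its carbonyl carbon could bind to both termini at once. The forecaster thought that the amino group on C6 should make that carbon ready to accept the formyl carbon. It reasoned that the amino group on C3 would support whatever character builds up there as the formyl group leaves. The forecaster concluded that the barrier should come out well below that of an unactivated shift, though the small cyclic arrangement would still leave a hurdle. On the look of the transition state, the forecaster judged that reactant and product should lie close in energy, and it inferred that the transition state would be central. The forecaster expected the formyl carbon to hang between C3 and C6 at long distances, with the breaking bond the shorter of the two.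

Now the structures themselves, so that you can follow the labels. The reactant is `C/[C:6](N)=[CH:9]/[CH:3](N)[CH:2]=O` and the product is `C[C:6](N)([CH:2]=O)/[CH:9]=[CH:3]\N`. C2 is the formyl carbon. In the reactant it is bonded to C3, which also bears an amino group. C6 carries a methyl group and the other amino group, and C9 stands between C6 and C3. In the step C6-C2 forms and C3-C2 breaks. C6-C9 drops to a single bond, and C3-C9 rises to a double bond. The reacting atoms C2, C3, C9 and C6 make a ring of four atoms at the transition state.

Take the geometry next. The old bond starts as C3-C2 at 1.53 Å at the reactant end of the path. For the new bond, the optimised saddle point has C6-C2 at 2.15 Å at the transition state. On that distance, the forecast of 2.22 Å for C6-C2 was 0.07 Å too long, which counts as a hit. The departing bond appears there as C3-C2 at 2.27 Å. The forecast of 2.15 Å for C3-C2 was 0.12 Å too short, which counts as a hit. However, the guess that the breaking bond would be the shorter of the two did not hold. The saddle point is marked by a single imaginary frequency of 234i cm-1.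

How far has each bond come at that point? A convention is needed before I answer: the charges are IAO charges and the bond orders are of Wiberg's kind, in the IAO basis, at B3LYP-D3(BJ)/def2-SVP. By this count, C6-C2 stands at 28% of its change in bond order at the transition state, and C3-C2 stands at 72% of its change in bond order. As for the pair, the two forming and breaking bonds have made 50% of their change in bond order on average. Regarding where the saddle point lies on the path: the blind forecast that the transition state would be central holds: the transition state is central.

That leaves your question about the height. One more convention belongs here: what follows is electronic energy at ωB97M-V/def2-TZVP on geometries from B3LYP-D3(BJ)/def2-SVP in the gas phase wherever nothing else is named, with each barrier counted from the minimum at the reactant end of the path. The end points of the path are linked by a reaction energy in electronic energy between the minima at the two ends of the path at ωB97M-V/def2-TZVP//B3LYP-D3(BJ)/def2-SVP in the gas phase that comes to 2.7 kcal/mol. The climb to the saddle point comes out of the calculation as a 62.3 kcal/mol barrier in electronic energy above the minimum at the reactant end of the path at ωB97M-V/def2-TZVP//B3LYP-D3(BJ)/def2-SVP in the gas phase. For this energy, the blind forecast of 36.0 kcal/mol for the barrier in electronic energy above the minimum at the reactant end of the path at ωB97M-V/def2-TZVP//B3LYP-D3(BJ)/def2-SVP in the gas phase was 26.3 kcal/mol too low.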